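What has to change to get from one side to the other in `c1ccc(CC[C:5]#[CH:7])cc1.Cl[B:1](Cl)[Cl:3]>>Cl[B:1](Cl)/[CH:7]=[C:5](/CCc1ccccc1)[Cl:3]`?

Two bonds have to be made, C7-B1 and C5-Cl3, and one has to be broken, B1-Cl3. The step drawn here, read from left to right, is a haloboration of an alkyne, boron and the halogen adding to one side over four centres. Take the left side molecule by molecule. One partner is a terminal alkyne, `[CH:7]#[C:5]CCc1ccccc1`, whose triple bond joins C5 and C7: C7 is the end of the chain and carries a hydrogen, and C5 carries two methylene groups that lead to a phenyl ring. The other partner is boron trichloride, `Cl[B:1](Cl)[Cl:3]`, with three chlorine atoms on B1; Cl3 is one of them, drawn no differently from the other two. The right side is a single molecule, `Cl[B:1](Cl)/[CH:7]=[C:5](\[Cl:3])CCc1ccccc1`, an alkene with a dichloroboryl group on one end. The boron ends up on C7, the carbon with the hydrogen, and Cl3 ends up on C5, the carbon with the chain. C7-C5 drops from a triple to a double bond. Across that double bond, as drawn, B1 and Cl3 stand cis to each other, and the chain stands trans to B1.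

The geometries, the harmonic frequencies and the energies all come from one level, B3LYP-D3(BJ)/def2-SVP in the gas phase; the two reaction energies told here are taken between the separate, relaxed molecules of the two sides, as the product side's energy less the reactant side's; throughout this class two molecules become one. This step has an electronic reaction energy of -25.5 kcal/mol; with zero-point energy it stands at -22.6 kcal/mol: a correction of +2.9 kcal/mol. The correction is a change in zero-point energy, the energy that every vibration keeps even at absolute zero: two molecules end as one, so free motion has turned into further vibrations, and the product side holds more zero-point energy. For the 22,029 computed steps of whatever class in which two molecules become one, the largest with 28 non-hydrogen atoms, the corrections have their median at +4.5 kcal/mol; +3.4 kcal/mol to +5.6 kcal/mol holds four in five; without a class to go by, the estimate is the electronic reaction energy plus 4.5 kcal/mol, give or take 1.1 kcal/mol. That margin comes from the classes counted, most of them cycloadditions, and holds less often outside them. Within the class, over 62 counted steps, the correction has its median at +2.7 kcal/mol; +2.4 kcal/mol to +3.1 kcal/mol holds four of five; the step told here stands inside that range. On a further step of the class the estimate of the reaction energy with zero-point energy is its electronic reaction energy plus 2.7 kcal/mol, give or take 0.4 kcal/mol, as far as that range reaches from the median; it is the correction's spread that the margin measures: how accurate the reaction energy is at this level is another matter. For this step the count of molecules alone leads to -21.0 kcal/mol, the calculation to -22.6 kcal/mol: a gap of 1.6 kcal/mol, outside the count's margin of 1.1 kcal/mol. By the class's rule the estimate is -25.5 kcal/mol plus 2.7 kcal/mol, or -22.8 kcal/mol: a gap of 0.2 kcal/mol to the computed -22.6 kcal/mol, inside that rule's margin of 0.4 kcal/mol; on this step the class's rule is the closer of the two.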